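Look at the two alkenes in front of you, `C/[CH:7]=[CH:9]/Br` and `C/[CH:7]=[CH:9]/[N+](=O)[O-]`. Both carry a methyl group on C7, while C9 carries a bromine in the bromo member and a nitro group in the nitro member. Each meets the same dipole, `CC[C:6]#[N+:3][O-:5]`, whose ends are C6 and O5. Here are the two reactions as drawn: `CC[C:6]#[N+:3][O-:5].C/[CH:7]=[CH:9]/Br>>CC[C:6]1=[N:3][O:5][C@H:7](C)[C@H:9]1Br` and `CC[C:6]#[N+:3][O-:5].C/[CH:7]=[CH:9]/[N+](=O)[O-]>>CC[C:6]1=[N:3][O:5][C@H:7](C)[C@H:9]1[N+](=O)[O-]`. Two bonds form, C6-C9 and O5-C7, and a ring of five atoms closes. The changed group sits on C9, an atom that gains a bond.

What would you expect from the structures alone? The forecaster reasoned that only the group on C9 should decide the difference in barrier. The forecaster reasoned that this dipole should react most easily with an electron-poor double bond. A nitro group was thought to pull density strongly from the double bond and lower its empty orbital. Bromine should be a much weaker activator, since it would withdraw by induction but give density back through its lone pairs. The forecaster concluded that the nitro member should have the lower barrier, and it guessed a size for the gap.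

Unless something else is named, an energy here is an electronic energy at ωB97M-V/def2-TZVP on geometries from B3LYP-D3(BJ)/def2-SVP in the gas phase and a barrier is counted from the separated molecules. The blind forecast that the nitro member would have the lower barrier holds: the barrier in electronic energy above the separated molecules at ωB97M-V/def2-TZVP//B3LYP-D3(BJ)/def2-SVP in the gas phase for the bromo member, 13.9 kcal/mol, is higher than that for the nitro member, 9.1 kcal/mol. Next, the size of the difference: the blind forecast of 4.0 kcal/mol for the gap by which the nitro member would lie below the other, both barriers taken in electronic energy above the separated molecules at ωB97M-V/def2-TZVP//B3LYP-D3(BJ)/def2-SVP in the gas phase, came out 0.8 kcal/mol too small, which counts as a hit. Go from the nitro member to the bromo member and you find that the barrier in electronic energy above the separated molecules at ωB97M-V/def2-TZVP//B3LYP-D3(BJ)/def2-SVP in the gas phase of the bromo member lies 4.8 kcal/mol above that of the nitro member.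

Now, what do the two transition states look like? By bond order is meant the Wiberg bond order in the IAO basis, at B3LYP-D3(BJ)/def2-SVP. In the calculation, the transition state is early in both members. Start at the atom that carries the group: how far has C6-C9 come? The two members are about the same in the mean share of their change in bond order that the two forming bonds have made, the share of its change in bond order that C6-C9 has made and the synchronicity, all at the transition state.

Now cross to the other end of the double bond: how far has O5-C7 come? Here, the share of its change in bond order that O5-C7 has made at the transition state of the bromo member, 25%, is smaller than that at the transition state of the nitro member, 31%. Within the nitro member, O5-C7 and C6-C9 are about equally far along at the transition state of the nitro member.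

Where does the step end? For the two products, the reaction energy in electronic energy between the separate, relaxed molecules of the two sides at ωB97M-V/def2-TZVP//B3LYP-D3(BJ)/def2-SVP in the gas phase for the bromo member, -50.7 kcal/mol, is lower than that for the nitro member, -47.7 kcal/mol.

And how much hangs on the method? On the geometries' own method, the barrier in electronic energy above the separated molecules at B3LYP-D3(BJ)/def2-SVP in the gas phase for the nitro member, 4.8 kcal/mol, is lower than that for the bromo member, 9.4 kcal/mol.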